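Picture someone handed only the drawing of `C[C:2](=O)[CH:7](N)[C:1](=O)[OH:5]` and told which bonds change. The forecaster thought at once of a four-center fragmentation. You can read the skeleton yourself. C7 carries the amino group and sits between two carbonyl carbons, the ketone carbon C2 and the carboxyl carbon C1. The hydroxyl oxygen O5 hangs on C1. In the step `C[C:2](=O)[CH:7](N)[C:1](=O)[OH:5]>>N[CH:7]=[C:1]=O.C[C:2](=O)[OH:5]` the bond C2-O5 forms, C7-C2 breaks and C1-O5 breaks. The four atoms C1, O5, C2 and C7 make up the ring of the transition state, and what leaves it is `NC=C=O` beside `CC(=O)O`.

How would the forecaster get from there to a barrier? The forecaster reasoned that a ring of four atoms should make this a costly path. It reasoned that the amino group on C7 would ease the building of the cumulated double bonds, which is probably mistaken, since an amino group tends to destabilize a ketene. It thought that the carbonyl oxygen on C2 should let O5 approach in the manner of an acyl transfer. The forecaster argued that two sigma bonds would be given up against one new one, so the cost should stay high all the same.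

And the look of the saddle point? The forecaster expected the products to lie above the reactant, and it reasoned that the breaking bonds would have to be stretched a good way before the new one could take hold. It guessed a stretched C1-O5 and expected C7-C2 to be the longer of the two. The forecaster concluded that the transition state should look like the products.

Now to the calculation, geometry to begin with. In the reactant you find C7-C2 measuring 1.55 Å at the reactant end of the path and C1-O5 measuring 1.35 Å. The saddle point shows lengths of 1.58 Å for C2-O5 and 1.82 Å for C7-C2 and 2.05 Å for C1-O5 at the transition state, and it carries a single imaginary frequency of 476i cm-1.

How far has each bond come? A word on the measures: charges are IAO charges and bond orders are Wiberg bond orders in the IAO basis, at B3LYP-D3(BJ)/def2-SVP. By that count C1-O5 has made 77% of its change in bond order at the transition state, and C2-O5 has made 61% of its change in bond order. For the carbon-carbon bond, C7-C2 has made 41% of its change in bond order. The calculation adds that on average the three forming and breaking bonds stand at 60% of their change in bond order. As for the course of the path, along the path the bonds change in one stage.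

Then the energy, and you need the convention: what follows is electronic energy at ωB97M-V/def2-TZVP on geometries from B3LYP-D3(BJ)/def2-SVP in the gas phase wherever nothing else is named, with each barrier counted from the minimum at the reactant end of the path. The calculation gives a 72.1 kcal/mol barrier in electronic energy above the minimum at the reactant end of the path at ωB97M-V/def2-TZVP//B3LYP-D3(BJ)/def2-SVP in the gas phase. Does the choice of functional matter here? You can see for yourself: the same saddle point gives a barrier in electronic energy above the minimum at the reactant end of the path in the gas phase of 72.1 kcal/mol at B3LYP-D3(BJ)/def2-SVP, 73.2 kcal/mol at M06-2X/def2-TZVP and 72.1 kcal/mol at ωB97M-V/def2-TZVP. For the whole step the calculation gives a reaction energy of 32.4 kcal/mol in electronic energy between the minima at the two ends of the path at ωB97M-V/def2-TZVP//B3LYP-D3(BJ)/def2-SVP in the gas phase.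

Now take the guesses one at a time. On the height of the climb, the blind forecast of 48.0 kcal/mol for the barrier in electronic energy above the minimum at the reactant end of the path at ωB97M-V/def2-TZVP//B3LYP-D3(BJ)/def2-SVP in the gas phase came out 24.1 kcal/mol too low. On the carbon-carbon bond, the blind forecast of 2.10 Å for C7-C2 at the transition state came out 0.28 Å too long. On the carbon-oxygen bond that breaks, the forecast of 1.95 Å for C1-O5 came out 0.10 Å too short, which counts as a hit. On where the saddle point stands along the path, the blind forecast that the transition state would be late does not hold: this is a central transition state.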